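Let us begin at the reactant end of the path, with the two partners on the board and every bond as drawn: `CC(=O)/[CH:9]=[N+:6](\C)[CH2-:8].C[C:4]#[C:1]C(F)F>>CC(=O)[C@H:9]1[N:6](C)[CH2:8][C:1](C(F)F)=[C:4]1C`. The step drawn here, read from left to right, is a 1,3-dipolar cycloaddition of an azomethine ylide to an alkyne.

We read the left partner atom by atom. C9 carries a hydrogen and the acetyl group. N6 stands between C9 and C8, carries a methyl group and is drawn with a plus sign. C8 is a methylene end, drawn with a minus sign. In the right partner, C4 and C1 are the two carbons of the triple bond; C4 bears a methyl group and C1 the difluoromethyl group.

Now we set the two sides of the arrow against each other. On the right C9 is bonded to C4 and C8 is bonded to C1, so two bonds form, C9-C4 and C8-C1. C4-C1 is drawn triple on the left and double on the right, and C9-N6 double on the left and single on the right. The product as drawn holds a five-membered ring, with the acetyl group still on its carbon and the nitrogen still carrying its methyl group.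

The drawing stops there; where the saddle point lies and what it costs are open. We fix our terms for that now: the level is B3LYP-D3(BJ)/def2-SVP in the gas phase, the energies are given in electronic energy and a barrier is counted from the complex of the two partners, unless something else is named. For the bonds, charges are IAO charges and bond orders are Wiberg bond orders in the IAO basis.

Where does the transition state lie? The transition state comes at 35% of the stretch of the path in which the bonds change. There we put our marker on C9 and C4 on one side of the board and on C8 and C1 on the other: 35% into the stretch of the path in which the bonds change, the electronic energy at B3LYP-D3(BJ)/def2-SVP in the gas phase stands at 9.0 kcal/mol above the complex of the two partners; C9-C4 is 2.54 Å long (bond order 0.20), C8-C1 is 2.30 Å long (0.26). How far have the two forming bonds come at this point, taken by bond order? The two forming bonds have made 23% of their change in bond order at the transition state, on average: by that measure (under 40% early, over 60% late) it is early; where it lies on the way, in per cent of the stretch, is another measure. In this transition state the acetyl carbonyl group is s-cis to the reacting C9-N6 double bond.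

How high is the barrier? The calculation gives a barrier of 9.0 kcal/mol above the complex of the two partners, in electronic energy at B3LYP-D3(BJ)/def2-SVP in the gas phase. Beside it the calculation places a barrier of 9.4 kcal/mol above the complex of the two partners, in electronic energy at ωB97M-V/def2-TZVP//B3LYP-D3(BJ)/def2-SVP in the gas phase.

Along the path the bonds change in one stage. Then we return to C9 and C4, and to C8 and C1: 75% into the stretch of the path in which the bonds change, the electronic energy at B3LYP-D3(BJ)/def2-SVP in the gas phase stands at 14.9 kcal/mol below the complex of the two partners; C9-C4 is 2.06 Å long (bond order 0.65), C8-C1 is 1.70 Å long (0.85).

The point at 75% of that stretch is not the path's end: its energy stands 40.7 kcal/mol above the minimum at the product end of the path. The step as a whole has a -55.6 kcal/mol reaction energy between the minima at the two ends of the path, in electronic energy at B3LYP-D3(BJ)/def2-SVP in the gas phase.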